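The bonds that have to be made and broken are named by the atom labels of the drawn step: `C[CH2:7][CH2:9][OH:4].[H]/[N:6]=[CH:1]\N>>[O:4]=[CH2:9].C[CH2:7][CH:1](N)[NH2:6]`. This step is classed by the bonds that change in it: a carbon-carbon bond forms, a hydrogen-nitrogen bond forms, a carbon-carbon bond breaks, a hydrogen-oxygen bond breaks, a carbon-oxygen single bond becomes a double bond and a carbon-nitrogen double bond becomes a single bond; the other members are steps that start from two molecules, taken from a public data set and computed anew, that share this pattern. The class takes in which changing bonds share an atom and leaves out all else in a structure; in size the members go up to 10 non-hydrogen atoms.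

One molecule is the straight-chain alcohol propanol, `C[CH2:7][CH2:9][OH:4]`. Its C9 bears O4 and two hydrogens, O4 bears H4, and C7, the neighbouring methylene carbon, bears the terminal methyl group and two hydrogens. The other molecule is formamidine, `[H]/[N:6]=[CH:1]\N`, in which C1 bears one hydrogen and an amino group and is double-bonded to N6, and N6 bears one hydrogen. Two bonds form and two break. On the carbon side, C9-C7 breaks and the new bond C7-C1 forms. On the hydrogen side, O4-H4 breaks and the new bond H4-N6 forms. C9-O4 rises to a double bond, and C1-N6 drops to a single bond. At the saddle point the reacting atoms form a ring of six atoms, running through C9, C7, C1, N6, H4 and O4. The products are formaldehyde, `[CH2:9]=[O:4]`, with C9 now bearing two hydrogens and doubly bonded O4, and a diamine, `C[CH2:7][CH:1](N)[NH2:6]`. In the diamine C1 now bears an ethyl group through C7, one hydrogen and two amino groups, and one of those amino groups is N6 with the former H4 on it.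

B3LYP-D3(BJ)/def2-SVP for energies, geometries and harmonic frequencies alike, ideal gases at 298.15 K and 1 atm each; in this class two molecules meet at the saddle point, and barriers count from the separated molecules. A Gibbs free energy of activation adds to the electronic barrier the changes in zero-point energy, thermal enthalpy and, times minus the temperature, entropy. In electronic energy the barrier is 53.7 kcal/mol, in free energy 64.7 kcal/mol: this step's correction comes to +11.0 kcal/mol. At the saddle point the two partners travel and tumble as one body; the free motion that is lost shows in the entropy term, +12.4 kcal/mol by itself. Over 129 counted steps of the class: a median correction of +11.1 kcal/mol, +9.9 kcal/mol to +12.4 kcal/mol for four in five; this step's correction lies inside that range. For a further step of the class: its electronic barrier plus 11.1 kcal/mol, margin 1.3 kcal/mol: enough in at least four of five counted steps. The rule's answer for this step is 64.8 kcal/mol, the calculated barrier 64.7 kcal/mol; they part by 0.1 kcal/mol: inside the margin. B3LYP-D3(BJ)/def2-SVP puts this step's electronic barrier too low: on the same geometries ωB97M-V/def2-TZVP gives 65.0 kcal/mol.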